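How high is the barrier of this step, when one saddle point seems to carry several numbers?

Let us start from the structures and read the groups around the reacting atoms: `N#CC[C:6]#[N+:7][N-:2][C:9]1=[C:5]([CH3:1])CCC1>>N#CC/[CH:6]=[N:7]/[N:2]=[C:9]1/CCC[C:5]1=[CH2:1]`. The reactant holds a ring of five carbons with one double bond in it. The two carbons of that double bond are C9 and C5. C5 carries a methyl group, C1, and H1 is one of the hydrogens of that methyl group. C9 carries N2, with the formal negative charge, and N2 is joined to N7, with the formal positive charge. N7 has a triple bond to C6, and C6 carries a methylene that ends in a cyano group. Comparing the two sides, H1-C1 breaks and H1-C6 forms. C1-C5 rises to a double bond, C9-N2 rises to a double bond, C5-C9 drops to a single bond, and C6-N7 drops to a double bond.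

As drawn, from left to right, this step is a [1,6] shift of hydrogen from a methyl group, cis to the dipole on the far carbon of the vinyl group, to the nitrile carbon of an N-vinyl nitrile imine, giving an azine. This shift is one of two rival steps of this nitrile imine, and this calculation does not show it to beat the other, ring closure to a 4H-pyrazole.

Your question has three parts. What does it cost to reach the saddle point between these two structures? From which starting point is that cost counted? What happens to it when the energy is evaluated at another level on the same geometries?

Take the cost itself, which needs a convention. Energies are given in electronic energy at ωB97M-V/def2-TZVP//B3LYP-D3(BJ)/def2-SVP in the gas phase and a barrier is counted from the reactant at its lowest located minimum, unless something else is named. For this saddle point the calculation finds a barrier that comes to 28.6 kcal/mol in electronic energy above the reactant at its lowest located minimum at ωB97M-V/def2-TZVP//B3LYP-D3(BJ)/def2-SVP in the gas phase.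

Next, the starting point. The path has a minimum of its own at its reactant end, and a count can begin there. From that minimum the same saddle point carries a barrier that comes to 25.3 kcal/mol in electronic energy above the minimum at the reactant end of the path at ωB97M-V/def2-TZVP//B3LYP-D3(BJ)/def2-SVP in the gas phase.

Now hold the geometries fixed and change the level. On the geometries optimised at B3LYP-D3(BJ)/def2-SVP, the saddle point's and those of the minima on both sides, the barrier in electronic energy above the reactant at its lowest located minimum in the gas phase comes to 26.7 kcal/mol at B3LYP-D3(BJ)/def2-SVP, 28.0 kcal/mol at B3LYP/6-31G(d), 27.6 kcal/mol at B3LYP-D3(BJ)/def2-TZVP, 28.4 kcal/mol at M06-2X/6-31G(d) and 28.6 kcal/mol at ωB97M-V/def2-TZVP.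

Each of these can be set against the level on which the geometries were optimised, and there are three shifts to read. For the first, from B3LYP-D3(BJ)/def2-SVP to B3LYP/6-31G(d)//B3LYP-D3(BJ)/def2-SVP the barrier, counted from the reactant at its lowest located minimum, rises by 1.3 kcal/mol; both barriers are in electronic energy in the gas phase. For the second, from B3LYP-D3(BJ)/def2-SVP to B3LYP-D3(BJ)/def2-TZVP//B3LYP-D3(BJ)/def2-SVP the barrier, counted from the reactant at its lowest located minimum, moves by 0.9 kcal/mol: the two values count as about the same; both barriers are in electronic energy in the gas phase. For the third, from B3LYP-D3(BJ)/def2-SVP to M06-2X/6-31G(d)//B3LYP-D3(BJ)/def2-SVP the barrier, counted from the reactant at its lowest located minimum, rises by 1.7 kcal/mol; both barriers are in electronic energy in the gas phase.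

That leaves the end of the path. The step ends at `[CH2:1]=[C:5]1CCC/[C:9]1=[N:2]/[N:7]=[CH:6]/CC#N`, where the former H1 stands on C6 and C1 is a methylene end. The step shows a reaction energy of -31.0 kcal/mol in electronic energy between the minima at the two ends of the path at ωB97M-V/def2-TZVP//B3LYP-D3(BJ)/def2-SVP in the gas phase. It also shows a reaction energy of -24.2 kcal/mol in electronic energy between the minima at the two ends of the path at B3LYP-D3(BJ)/def2-SVP in the gas phase.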